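What path does the step `O=[C:4]1[CH2:2][C:1](c2cccc(Cl)c2)=[C:6](C(F)(F)F)[CH2:3][O:7]1>>O=[C:4]=[O:7].FC(F)(F)[C:6]([C:1](c1cccc(Cl)c1)=[CH2:2])=[CH2:3]` take, and how high is its barrier?

Two bonds have to break, C2-C4 and C3-O7. No pair of unbonded atoms becomes bonded. C2-C1 rises to a double bond, C6-C3 rises to a double bond and O7-C4 rises to a double bond, while C1-C6 drops to a single bond. As drawn, from left to right, this step is a retro-hetero-Diels-Alder loss of carbon dioxide from a 3,6-dihydro-2-pyranone to a diene.

The reactant is a six-membered ring. Going round it, C4 is joined to C2 and O7, C2 to C1, C1 to C6 by the double bond of the ring, and C6 to C3, which closes the ring through O7. C4 carries the carbonyl oxygen outside the ring, C1 bears the chlorophenyl group and C6 bears the trifluoromethyl group. Both C2 and C3 are methylene carbons. Both groups stay in place in the diene `[CH2:2]=[C:1]([C:6](=[CH2:3])C(F)(F)F)c1cccc(Cl)c1`, in which C2 and C3 are the two methylene ends and C1 and C6 are joined between them. C4 and O7 leave with the carbonyl oxygen as carbon dioxide.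

The path is followed through the two breaking bonds, C2-C4 and C3-O7. What follows is electronic energy at B3LYP-D3(BJ)/def2-SVP in the gas phase wherever nothing else is named, with each barrier counted from the minimum at the reactant end of the path, and bond orders are Wiberg bond orders in the IAO basis and charges are IAO charges.

Watch C2-C4 and C3-O7: at 25% of the stretch of the path in which the bonds change the electronic energy at B3LYP-D3(BJ)/def2-SVP in the gas phase is 28.1 kcal/mol above the minimum at the reactant end of the path, with C2-C4 at 1.57 Å (bond order 0.88), C3-O7 at 1.89 Å (0.65).

Where does the transition state lie? The transition state lies at 52% of the stretch of the path in which the bonds change, and judged by how far the bond changes have come, the transition state is central.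

How high is the barrier? The climb comes out as a 37.8 kcal/mol barrier in electronic energy above the minimum at the reactant end of the path at B3LYP-D3(BJ)/def2-SVP in the gas phase. Beside it stands a 43.8 kcal/mol barrier in electronic energy above the minimum at the reactant end of the path at ωB97M-V/def2-TZVP//B3LYP-D3(BJ)/def2-SVP in the gas phase.

Which of C2-C4 and C3-O7 has come further at the transition state? At the transition state, C2-C4 is less advanced than C3-O7.

Do the two bonds change together or one after the other? Along the path C2-C4 lags behind C3-O7, and along the path the bonds change in one stage.

Where along the stretch does each bond reach the midpoint of its change? C3-O7 reaches half of its change at 39% of the stretch of the path in which the bonds change, and C2-C4 reaches half of its change at 61% of that stretch.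

Look now at C2-C4 and C3-O7: at 75% of the stretch of the path in which the bonds change the electronic energy at B3LYP-D3(BJ)/def2-SVP in the gas phase is 30.5 kcal/mol above the minimum at the reactant end of the path, with C2-C4 at 2.04 Å (bond order 0.27), C3-O7 at 2.35 Å (0.08).

At 75% of that stretch the path is not yet at its end: the energy there lies 33.3 kcal/mol above the minimum at the product end of the path. The step has a reaction energy in electronic energy between the minima at the two ends of the path at B3LYP-D3(BJ)/def2-SVP in the gas phase that comes to -2.8 kcal/mol.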